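`N#CC[S@:5]([S:7][CH3:4])=[O:1]>>[CH2:4]=[S:7].N#CC[S:5][OH:1]`

`c1coc([S@@:5]([S:7][CH3:4])=[O:1])c1>>[CH2:4]=[S:7].c1coc([S:5][OH:1])c1`

Read from left to right, both reactions drawn here are of one class: each is a syn elimination of a thiosulfinate over five centres, giving a thiocarbonyl compound and a sulfenic acid.

One group is swapped between the two structures: the cyanomethyl member has a cyanomethyl group on S5, and the 2-furyl member has a furan ring, joined to S5 through a ring carbon. Everything else is the same. Each starting molecule is a thiosulfinate: S5 carries the oxygen O1 and is bonded to S7, and S7 carries a methyl group with carbon C4, one of whose hydrogens is H4. In both members, H4 moves from C4 to O1, so H4-C4 breaks and H4-O1 forms. S7-S5 breaks as well, C4-S7 rises to a double bond, and S5-O1 drops to a single bond. The swapped group sits directly on S5, an atom that loses its bond to S7. Both members give the thiocarbonyl compound thioformaldehyde, made of C4 and S7 with their hydrogens. The other product is a sulfenic acid, in which S5 keeps the swapped group and holds O1, now bearing the former H4.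

Which barrier is the lower is said only for gaps over 1.0 kcal/mol; each structure is the one optimised at B3LYP-D3(BJ)/def2-SVP, whatever the level of its energy; the zero of both barriers is the reactant at its lowest located minimum; the barriers are given in electronic energy, in the gas phase.

At B3LYP-D3(BJ)/def2-SVP one finds a barrier of 18.9 kcal/mol for the cyanomethyl member and of 17.6 kcal/mol for the 2-furyl member; between the two lies a gap of 1.3 kcal/mol, the 2-furyl member being the lower.

The cyanomethyl member comes to a barrier of 29.5 kcal/mol at ωB97M-V/def2-TZVP, the 2-furyl member to one of 29.5 kcal/mol; to the tenth there is no gap: too close to call.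

With the change of level the cyanomethyl member's barrier moves by +10.6 kcal/mol and the 2-furyl member's by +11.9 kcal/mol; the gap, the 2-furyl member's barrier less the cyanomethyl member's, goes from -1.3 kcal/mol to 0.0 kcal/mol: a move of 1.3 kcal/mol.

Among 87 counted pairs that 71 reactions of the class form, the same change of level moves a barrier by 11.2 kcal/mol in the median and a pair's gap by 0.7 kcal/mol, sizes without sign; eight of ten gaps move by 1.3 kcal/mol or less; 39 of the pairs have a gap that is called at B3LYP-D3(BJ)/def2-SVP: at ωB97M-V/def2-TZVP the order is kept in 30 of these, turned round in 1 and too close to call in 8; this pair is among those counted.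

For a further pair of this class, the gap at ωB97M-V/def2-TZVP is usually found within 1.3 kcal/mol of the gap at B3LYP-D3(BJ)/def2-SVP; against a gap's 0.7 kcal/mol, a barrier's own median move is 11.2 kcal/mol: twice as much or more; the 1.3 kcal/mol comes from the spread of the gaps' moves and says nothing of the error of either level.

This pair's gap moves by 1.3 kcal/mol, within the allowance of 1.3 kcal/mol; the order of the two is called at B3LYP-D3(BJ)/def2-SVP and too close to call at ωB97M-V/def2-TZVP.

How often such an estimate holds was counted on some computed cases of the class; for further cases it may hold less often.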